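Which bonds have to be made and broken in `Cl[C:5]([CH:2]=[CH2:3])=[CH2:9].C/[N:4]=[CH:8]/c1ccncc1>>C[N:4]1[CH2:9][C:5](Cl)=[CH:2][CH2:3][C@H:8]1c1ccncc1`? C3-C8 forms and C9-N4 forms. As drawn, every pair of atoms bonded on the left stays bonded on the right, and the change in the old bonds is one of order. C3-C2 drops to a single bond, C5-C9 drops to a single bond, C8-N4 drops to a single bond, and C2-C5 rises to a double bond.

What carries these changes? The four carbons C9, C5, C2 and C3 make up the diene, and N4 and C8 make up the carbon-nitrogen double bond of the other partner. C5 carries the chlorine, C8 carries the pyridine ring and N4 carries a methyl group, on both sides of the arrow. The six atoms N4, C9, C5, C2, C3 and C8 make up the ring of the product. The step drawn here, read from left to right, is a hetero-Diels-Alder reaction of a diene with a heterodienophile.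

Where were the structures found? The saddle point and the minima on both sides were optimised at B3LYP-D3(BJ)/def2-SVP, and each further level named here is a single point on those structures. At that saddle point the reacting atoms form a ring of six atoms, and the shape is exo.

How high does the saddle point stand at the level of its own geometry? The setting, unless another is named: electronic energy, B3LYP-D3(BJ)/def2-SVP, the gas phase, with a barrier measured from the separated molecules. The calculation gives a barrier of 14.2 kcal/mol in electronic energy above the separated molecules at B3LYP-D3(BJ)/def2-SVP in the gas phase.

What does each further level give for this same saddle point? One single point on these structures yields a barrier of 25.0 kcal/mol in electronic energy above the separated molecules at B3LYP/def2-SVP//B3LYP-D3(BJ)/def2-SVP in the gas phase. The next one returns a barrier of 12.4 kcal/mol in electronic energy above the separated molecules at PBE0-D3(BJ)/def2-SVP//B3LYP-D3(BJ)/def2-SVP in the gas phase. Two single points then carry one name with two basis sets: the first comes out as a barrier of 18.2 kcal/mol in electronic energy above the separated molecules at M06-2X/6-311+G(d,p)//B3LYP-D3(BJ)/def2-SVP in the gas phase, and the second as a barrier of 20.3 kcal/mol in electronic energy above the separated molecules at M06-2X/def2-TZVP//B3LYP-D3(BJ)/def2-SVP in the gas phase. The last one in this row yields a barrier of 19.8 kcal/mol in electronic energy above the separated molecules at ωB97X-D/6-311+G(d,p)//B3LYP-D3(BJ)/def2-SVP in the gas phase.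

What lies between the two ends of the step? The level of the geometry puts there a reaction energy that comes to -31.8 kcal/mol in electronic energy between the separate, relaxed molecules of the two sides at B3LYP-D3(BJ)/def2-SVP in the gas phase. In the same order, the single points start with a reaction energy that comes to -22.5 kcal/mol in electronic energy between the separate, relaxed molecules of the two sides at B3LYP/def2-SVP//B3LYP-D3(BJ)/def2-SVP in the gas phase. Then comes a reaction energy that comes to -41.7 kcal/mol in electronic energy between the separate, relaxed molecules of the two sides at PBE0-D3(BJ)/def2-SVP//B3LYP-D3(BJ)/def2-SVP in the gas phase. The pair of basis sets under one name carries a reaction energy that comes to -34.1 kcal/mol in electronic energy between the separate, relaxed molecules of the two sides at M06-2X/6-311+G(d,p)//B3LYP-D3(BJ)/def2-SVP in the gas phase and a reaction energy that comes to -32.2 kcal/mol in electronic energy between the separate, relaxed molecules of the two sides at M06-2X/def2-TZVP//B3LYP-D3(BJ)/def2-SVP in the gas phase. The row closes with a reaction energy that comes to -35.0 kcal/mol in electronic energy between the separate, relaxed molecules of the two sides at ωB97X-D/6-311+G(d,p)//B3LYP-D3(BJ)/def2-SVP in the gas phase.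

What separates the barrier of each single point from the barrier at the level of the geometry? Taking the levels in the same order once more, going from B3LYP-D3(BJ)/def2-SVP to B3LYP/def2-SVP//B3LYP-D3(BJ)/def2-SVP, in electronic energy in the gas phase, raises the barrier, counted from the separated molecules, by 10.8 kcal/mol. Next, going from B3LYP-D3(BJ)/def2-SVP to PBE0-D3(BJ)/def2-SVP//B3LYP-D3(BJ)/def2-SVP, in electronic energy in the gas phase, lowers the barrier, counted from the separated molecules, by 1.8 kcal/mol. For the first of the pair, going from B3LYP-D3(BJ)/def2-SVP to M06-2X/6-311+G(d,p)//B3LYP-D3(BJ)/def2-SVP, in electronic energy in the gas phase, raises the barrier, counted from the separated molecules, by 4.0 kcal/mol. For the second of the pair, going from B3LYP-D3(BJ)/def2-SVP to M06-2X/def2-TZVP//B3LYP-D3(BJ)/def2-SVP, in electronic energy in the gas phase, raises the barrier, counted from the separated molecules, by 6.1 kcal/mol. Finally, going from B3LYP-D3(BJ)/def2-SVP to ωB97X-D/6-311+G(d,p)//B3LYP-D3(BJ)/def2-SVP, in electronic energy in the gas phase, raises the barrier, counted from the separated molecules, by 5.6 kcal/mol.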